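`CC(C)(C)[S@:9](=[O:6])[S:4][CH2:5]c1cc(F)cc(F)c1>>CC(C)(C)[S:9][OH:6].Fc1cc(F)cc([CH:5]=[S:4])c1`

`CC(C)(C)[S@:9](=[O:6])[S:4][CH2:5]c1ccoc1>>CC(C)(C)[S:9][OH:6].c1cc([CH:5]=[S:4])co1`

The two reactions drawn here belong to one class: read from left to right, each is a syn elimination of a thiosulfinate over five centres, giving a thiocarbonyl compound and a sulfenic acid.

Both reactions share one reacting core. Each starting molecule is a thiosulfinate in which S9 carries a tert-butyl group, the oxygen O6 and the sulfur S4. S4 is bonded to the methylene carbon C5, which holds the hydrogen H5. In each reaction the bond H5-O6 forms. H5-C5 and S4-S9 break in the same step. C5-S4 rises to a double bond, and S9-O6 drops to a single bond. The reacting atoms form a ring of five atoms at the transition state.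

The one group that is changed is the substituent on C5. It stands directly on a reacting atom: C5 is the carbon whose bond to H5 breaks. In the 3,5-difluorophenyl member this group is a benzene ring bearing two fluorine atoms, each two ring bonds away from the ring carbon attached to C5. In the 3-furyl member it is a five-membered ring of four carbons and one oxygen, attached to C5 through a ring carbon two bonds from that oxygen.

One product is a sulfenic acid, the same in both reactions, in which the tert-butyl group sits on S9, S9 is bonded to O6, and O6 is bonded to the former H5. The other is a thiocarbonyl compound, in which C5 is double-bonded to S4 and carries the varied group and one remaining hydrogen.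

Electronic energy and the gas phase apply to every barrier here; one set of geometries, from B3LYP-D3(BJ)/def2-SVP, serves both levels; at 1.0 kcal/mol or less a gap counts as too close to call; for either member a barrier is the height above the reactant at its lowest located minimum. At B3LYP-D3(BJ)/def2-SVP the calculation gives 14.5 kcal/mol for the 3,5-difluorophenyl member and 16.0 kcal/mol for the 3-furyl member, a gap of 1.5 kcal/mol with the 3,5-difluorophenyl member as the lower. For the 3,5-difluorophenyl member the barrier at B3LYP-D3(BJ)/def2-TZVP is 20.8 kcal/mol, for the 3-furyl member it is 23.1 kcal/mol; between the two lies a gap of 2.3 kcal/mol, the 3,5-difluorophenyl member being the lower. The barriers move by +6.3 kcal/mol for the 3,5-difluorophenyl member and by +7.1 kcal/mol for the 3-furyl member between B3LYP-D3(BJ)/def2-SVP and B3LYP-D3(BJ)/def2-TZVP; with its sign, as the 3-furyl member's barrier less the 3,5-difluorophenyl member's, the gap reads +1.5 kcal/mol and then +2.3 kcal/mol: a move of 0.8 kcal/mol. Taking the counted pairs of the class together, 79 pairs of 61 reactions, a single barrier moves by a median of 7.9 kcal/mol, the gap of a pair by a median of 0.4 kcal/mol, signs left aside; eight of ten gaps stay within 0.9 kcal/mol; the order that is called at B3LYP-D3(BJ)/def2-SVP, in 40 pairs, stands at B3LYP-D3(BJ)/def2-TZVP in 34, is turned round in 1 and is too close to call in 5; this pair is among those counted. Where a further pair of the class comes in, the gap at B3LYP-D3(BJ)/def2-TZVP is usually found within 0.9 kcal/mol of the gap at B3LYP-D3(BJ)/def2-SVP; the barriers themselves move at least twice as far: 7.9 kcal/mol in the median against 0.4 kcal/mol; none of these numbers says how accurate either level is. Worked on this pair: a move of 0.8 kcal/mol, within the allowance of 0.9 kcal/mol; the order of the two holds, with the 3,5-difluorophenyl member the lower at B3LYP-D3(BJ)/def2-SVP as at B3LYP-D3(BJ)/def2-TZVP.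

How often such an estimate holds was counted on some computed cases of the class; for further cases it may hold less often.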